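You asked what this step costs: start at the metal, with the groups around it. Here is the step: `[Rh+2:5]<-1<-2<-3<-4([O:1]C(=[O:3])C(C)(C)C)(<-[n:4]5c(-c6[cH:6]c(c(OC)c(c6)OC)OC)c6cc(ccc6cc5)OC)<-[c]5([c]1([c]4(C)[c-]2([c]53C)C)C)C>>[Rh+2:5]<-1<-2<-3<-45(<-[c]6([c]4(C)[c]1([c]3(C)[c-]62C)C)C)(<-[n:4]1ccc2ccc(OC)cc2c1-c1[c:6]5c(OC)c(c(OC)c1)OC)<-[O:1]=C([OH:3])C(C)(C)C`

In the starting complex Rh5 holds pentamethylcyclopentadienyl and pivalate, and N4 of the isoquinoline sits on the metal too. The aryl ring on the isoquinoline carries methoxy groups, with a methoxy group on the carbon beside C6. It is not drawn, but at the start C6 is in contact with Rh5. The origin of structures and energies is OrbMol v2, a neural network potential. The system holds one positive charge overall, and the counterion was left out. The start is the form with one arm of the carboxylate free, and the cost of reaching it from the chelate is not counted. As drawn, Rh5-C6 and H6-O3 form, and C6-H6 breaks. The step is a metalation of an aromatic carbon by rhodium, with the proton passed to a bound carboxylate.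

The forecaster, given the drawing, the kind of step and a note on the starting form, and no number, found the start already well organised: N4 held the metal, the pivalate sat through O1, and O3 could swing toward H6. With C6 already touching Rh5, it reasoned that the costs of opening the chelate and bringing the arene up were largely paid, leaving mostly the intrinsic cost of moving the proton within the metal's grip. An electron-poor cationic rhodium with no screening in the gas phase looked set to polarise C6-H6 strongly and, in the forecaster's mistaken view, to make the carboxylate oxygen basic (such a metal in fact makes it less basic), and the electron-rich methylated ring softened that only slightly. The methoxy groups made the aryl ring rich, which strengthened the first contact and stabilised the arenium-like saddle, though steadying the start also added slightly to the climb. The methoxy group next to C6 acidified H6 yet crowded the metal, twisting between the aryl and isoquinoline rings added strain in closing the metallacycle, and the forecaster judged these to nearly cancel with a small net penalty. It settled on a modest barrier and a fairly central saddle, with the bond from Rh5 to C6 almost formed, a little longer than a finished one, C6-H6 well stretched, and the proton roughly shared between C6 and O3.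

Only this one step of the cycle was calculated. Rh5-C6 runs from 2.43 Å through 2.18 Å in the transition structure to 2.05 Å. For Rh5-C6 at the saddle the guess was 2.21 Å, 0.03 Å too long. C6-H6 is 1.09 Å before the step and 1.35 Å at the saddle. For C6-H6 in the transition state the guess stood at 1.36 Å, 0.01 Å too long. H6-O3 passes from 1.28 Å at the saddle point to 0.99 Å after the step. The angle C6-H6-O3 is 173° at the saddle. Rh5-O1 stands at 2.10 Å in the transition structure, against 2.06 Å before the step and 2.16 Å after the step. The angle N4-Rh5-C6 is 76° at the saddle point and 77° after the step. At the saddle point the angle O1-Rh5-C6 comes to 97°. OrbMol v2 aims to copy ωB97M-V/def2-TZVPD, and a small network taught at this level on similar steps corrected the electronic energies. Zero-point energy is missing from the electronic energies, and a hydrogen moves in this step. Gas-phase electronic energy is meant, measured from the starting minimum. The climb to the saddle point carries a barrier that comes to 8.0 kcal/mol. The barrier rests on one initial conformer. On the barrier the forecaster gave 10.5 kcal/mol, which is 2.5 kcal/mol too high. The end lies at -0.9 kcal/mol against the start, which counts as level.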